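In `CC(C)C[C:8]1=[CH:6][CH2:9]N(C)[CH2:1]1>>CC(C)C[c:8]1[cH:6][cH:9]n(C)[cH:1]1.[H][H]`, one bond has to be made and two have to be broken: H9-H1 forms, while H9-C9 and C1-H1 break. As drawn, from left to right, this step is a loss of dihydrogen from a five-membered ring (a 1,4-elimination across the ring). The left side is a five-membered ring with a methyl group on nitrogen, an isobutyl group on C8 and one double bond, C6-C8. C9 and C1 are both bonded to the ring nitrogen, and each gives up one hydrogen, H9 from C9 and H1 from C1. The two hydrogens leave as one molecule. In the ring on the right, C9-C6 and C8-C1 gain double-bond character, and C6-C8 drops to a single bond.

For anyone thinking of making this ring, two questions come up. How high is the saddle point on the way from the left side to the right? And how far does that number differ from one level to the next?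

The structures come first. The saddle point and the minima on both sides were optimised at B3LYP-D3(BJ)/def2-SVP in the gas phase, and every other level below is a single point on those same structures. One word on the bookkeeping: unless something else is named, an energy here is an electronic energy at B3LYP-D3(BJ)/def2-SVP in the gas phase, and a barrier is counted from the reactant at its lowest located minimum. The optimised structures give a barrier in electronic energy above the reactant at its lowest located minimum at B3LYP-D3(BJ)/def2-SVP in the gas phase that comes to 45.6 kcal/mol. Between the two sides the calculation finds a 5.6 kcal/mol reaction energy in electronic energy between the separate, relaxed molecules of the two sides at B3LYP-D3(BJ)/def2-SVP in the gas phase.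

Now take B3LYP/def2-SVP, which leaves the dispersion term out. Single points on the same structures yield a barrier in electronic energy above the reactant at its lowest located minimum at B3LYP/def2-SVP//B3LYP-D3(BJ)/def2-SVP in the gas phase that comes to 47.6 kcal/mol. The two sides come out with a 3.6 kcal/mol reaction energy in electronic energy between the separate, relaxed molecules of the two sides at B3LYP/def2-SVP//B3LYP-D3(BJ)/def2-SVP in the gas phase. At B3LYP-D3(BJ)/def2-SVP, in electronic energy, the D3(BJ) dispersion term lowers the barrier, counted from the reactant at its lowest located minimum, by 2.0 kcal/mol.

Next is a different density functional on the same basis set, ωB97X-D/def2-SVP. Its single points return a barrier in electronic energy above the reactant at its lowest located minimum at ωB97X-D/def2-SVP//B3LYP-D3(BJ)/def2-SVP in the gas phase that comes to 48.9 kcal/mol. For the two sides there is an 8.4 kcal/mol reaction energy in electronic energy between the separate, relaxed molecules of the two sides at ωB97X-D/def2-SVP//B3LYP-D3(BJ)/def2-SVP in the gas phase. Set against B3LYP-D3(BJ)/def2-SVP, ωB97X-D/def2-SVP//B3LYP-D3(BJ)/def2-SVP raises the barrier, counted from the reactant at its lowest located minimum, by 3.3 kcal/mol, both in electronic energy in the gas phase.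

One level remains. Once again the geometries stay as they were, and the result is a barrier in electronic energy above the reactant at its lowest located minimum at ωB97M-V/def2-TZVP//B3LYP-D3(BJ)/def2-SVP in the gas phase that comes to 47.9 kcal/mol. The two sides are separated by a 7.4 kcal/mol reaction energy in electronic energy between the separate, relaxed molecules of the two sides at ωB97M-V/def2-TZVP//B3LYP-D3(BJ)/def2-SVP in the gas phase. Set against B3LYP-D3(BJ)/def2-SVP, ωB97M-V/def2-TZVP//B3LYP-D3(BJ)/def2-SVP raises the barrier, counted from the reactant at its lowest located minimum, by 2.3 kcal/mol, both in electronic energy in the gas phase.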